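`C/[C:8]([CH3:1])=[CH:6]/[CH:2]=[N:7]/c1cccc(Cl)c1`

C8 carries two methyl groups and is double-bonded to C6. One of these methyl groups is C1, and it bears H1. C6 is joined to C2, the imine carbon, and C2 is double-bonded to N7. N7 carries a chlorophenyl ring, with the chlorine meta to the nitrogen. The step as drawn is `C/[C:8]([CH3:1])=[CH:6]/[CH:2]=[N:7]/c1cccc(Cl)c1>>C[C:8](=[CH2:1])/[CH:6]=[CH:2]\[NH:7]c1cccc(Cl)c1`. The step drawn here, read from left to right, is a [1,5] sigmatropic shift of hydrogen from a methyl group, cis to the imine carbon and facing the lone pair of nitrogen, to the nitrogen of a 1-azadiene, giving a dienamine.

Reading the two sides, the H1-C1 bond breaks and the H1-N7 bond forms. C1-C8 rises to a double bond and C8-C6 drops to a single bond. C6-C2 rises to a double bond and C2-N7 drops to a single bond.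

The forecaster reasoned that open-chain hydrogen shifts of this kind would be slow. It expected the nitrogen terminus to lower the barrier a little. The forecaster thought the polarized carbon-nitrogen double bond would accept the hydrogen readily. It expected the second methyl group on C8 to stabilize the transition state slightly. The chloroaryl group on N7 should add some cost in a compact transition state.

For the energy of the whole step, the forecaster reasoned that the imine would give up a strong carbon-nitrogen double bond and its conjugation with the ring. It expected the dienamine to gain a carbon-carbon double bond and the H1-N7 bond, with the nitrogen lone pair conjugated to the diene and the ring. The forecaster judged that these effects would nearly cancel. It concluded that the imine would narrowly win and expected a slightly uphill step.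

From here on, energies are given in electronic energy at ωB97M-V/def2-TZVP//B3LYP-D3(BJ)/def2-SVP in the gas phase, unless something else is named, and a barrier is counted from the reactant at its lowest located minimum. The calculation gives this step a barrier in electronic energy above the reactant at its lowest located minimum at ωB97M-V/def2-TZVP//B3LYP-D3(BJ)/def2-SVP in the gas phase that comes to 29.0 kcal/mol. On the height of that climb, the blind forecast of 33.0 kcal/mol for the barrier in electronic energy above the reactant at its lowest located minimum at ωB97M-V/def2-TZVP//B3LYP-D3(BJ)/def2-SVP in the gas phase lies 4.0 kcal/mol over the calculated value.

That bare electronic value is the first rung of a ladder. Zero-point energy is the next rung, where the step has a barrier in electronic energy with zero-point energy above the reactant at its lowest located minimum at ωB97M-V/def2-TZVP//B3LYP-D3(BJ)/def2-SVP in the gas phase that comes to 26.3 kcal/mol. Enthalpy comes then, with a barrier in enthalpy above the reactant at its lowest located minimum at ωB97M-V/def2-TZVP//B3LYP-D3(BJ)/def2-SVP in the gas phase that comes to 25.7 kcal/mol. The next rung is free energy, with a barrier in free energy (harmonic, 1 atm) above the reactant at its lowest located minimum at ωB97M-V/def2-TZVP//B3LYP-D3(BJ)/def2-SVP in the gas phase that comes to 27.6 kcal/mol.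

The treatment of low modes after Grimme places each vibration's entropy between that of a harmonic oscillator and that of a free rotor, closer to the rotor the softer the vibration, while zero-point energy and enthalpy stay harmonic. With this treatment the step has a barrier in free energy (low modes after Grimme, 1 atm) above the reactant at its lowest located minimum at ωB97M-V/def2-TZVP//B3LYP-D3(BJ)/def2-SVP in the gas phase that comes to 27.1 kcal/mol.

The standard state is the last rung. The harmonic count there is a barrier in free energy (harmonic, 1 M) above the reactant at its lowest located minimum at ωB97M-V/def2-TZVP//B3LYP-D3(BJ)/def2-SVP in the gas phase that comes to 27.6 kcal/mol. The low-mode count there is a barrier in free energy (low modes after Grimme, 1 M) above the reactant at its lowest located minimum at ωB97M-V/def2-TZVP//B3LYP-D3(BJ)/def2-SVP in the gas phase that comes to 27.1 kcal/mol.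

The path closes with a reaction energy of 2.5 kcal/mol in electronic energy between the minima at the two ends of the path at ωB97M-V/def2-TZVP//B3LYP-D3(BJ)/def2-SVP in the gas phase. The same path has a reaction energy of 1.5 kcal/mol in electronic energy between the minima at the two ends of the path at B3LYP-D3(BJ)/def2-SVP in the gas phase. The two sides have a reaction energy of 2.5 kcal/mol in electronic energy between the separate, relaxed molecules of the two sides at ωB97M-V/def2-TZVP//B3LYP-D3(BJ)/def2-SVP in the gas phase. The blind forecast of 2.0 kcal/mol for the reaction energy in electronic energy between the separate, relaxed molecules of the two sides at ωB97M-V/def2-TZVP//B3LYP-D3(BJ)/def2-SVP in the gas phase lies 0.5 kcal/mol under the calculated value and counts as a hit.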